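Notes to self: one cycloaddition, one group swapped. Start with the drawings. The diene is `Cl[C:4]1=[CH:3]CC[CH:9]=[CH:6]1`, a six-membered ring with its chlorine on C4, an inner diene carbon, and its two ends are C3 and C9. The alkene partner is `[CH2:2]=[CH:7][N+](=O)[O-]` in the nitro member and `[CH2:2]=[CH:7]C=O` in the formyl member. In both, C2 carries only hydrogens and C7 carries the group that varies. Two bonds form, C3-C2 and C9-C7. C4-C6 rises to a double bond, while C3-C4, C6-C9 and C2-C7 each drop to a single bond. The swap therefore sits directly on a reacting atom: C7 gains the new bond to C9. The ring and the chlorine are identical in both members.

What should the swap do? The forecaster reasoned that the formyl group would lower the alkene's empty orbital through its carbon-oxygen double bond. It reasoned that the nitro group would be the far stronger acceptor and would pull charge from the alkene harder. With nitro on C7, the gap to the diene's filled orbital should shrink further. The forecaster expected the nitro member to have the lower barrier by a definite gap.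

Energies are given in electronic energy at ωB97M-V/def2-TZVP//B3LYP-D3(BJ)/def2-SVP in the gas phase, unless something else is named, and a barrier is counted from the separated molecules. On the direction: the blind forecast that the nitro member would have the lower barrier holds: the barrier in electronic energy above the separated molecules at ωB97M-V/def2-TZVP//B3LYP-D3(BJ)/def2-SVP in the gas phase for the formyl member, 17.2 kcal/mol, is higher than that for the nitro member, 15.3 kcal/mol. The blind forecast of 3.0 kcal/mol for the gap by which the nitro member would lie below the other, both barriers taken in electronic energy above the separated molecules at ωB97M-V/def2-TZVP//B3LYP-D3(BJ)/def2-SVP in the gas phase, came out 1.1 kcal/mol too large, which counts as a hit. With the formyl group swapped for nitro on C7, the barrier in electronic energy above the separated molecules at ωB97M-V/def2-TZVP//B3LYP-D3(BJ)/def2-SVP in the gas phase of the nitro member lies 1.9 kcal/mol below that of the formyl member.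

Now the transition states, bond by bond. The group sits on C7. The bonds to ask about are C9-C7 and its partner C3-C2. By bond order is meant the Wiberg bond order in the IAO basis, by charge the IAO charge, at B3LYP-D3(BJ)/def2-SVP. At the transition state of the nitro member, C3-C2 is further along than C9-C7, and at the transition state of the formyl member, C3-C2 is further along than C9-C7. For the position along the path, the transition state is early in both members. Next, the overall progress and the other reacting carbons: the two members are about the same in the mean share of their change in bond order that the two forming bonds have made, the charge on C3, the charge on C9, the charge on C2 and the synchronicity, all at the transition state. That leaves the atom carrying the swapped group: the charge on C7 at the transition state of the formyl member, -0.22 e, is more negative than that at the transition state of the nitro member, -0.14 e.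

Now the far end of the step. The reaction energy in electronic energy between the separate, relaxed molecules of the two sides at ωB97M-V/def2-TZVP//B3LYP-D3(BJ)/def2-SVP in the gas phase for the formyl member, -38.2 kcal/mol, is higher than that for the nitro member, -43.9 kcal/mol. One more look, at the level that supplied the geometries: the barrier in electronic energy above the separated molecules at B3LYP-D3(BJ)/def2-SVP in the gas phase for the formyl member, 8.6 kcal/mol, is higher than that for the nitro member, 6.7 kcal/mol.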